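`C[C:6]1=[C:2](c2c(F)c(F)c(F)c(F)c2F)[C@@H:8]2CC[C@H:9]1[C:3]2=[O:4]`

Start with what you can read off the drawing. C2 carries a pentafluorophenyl ring and C6 carries a methyl group, and a double bond joins these two atoms. Next to them sit the two bridgehead carbons: C8 is bonded to C2, and C9 is bonded to C6. A two-carbon bridge links C8 and C9, and so does the carbonyl carbon C3, which bears O4. Here is the step you are going to follow: `C[C:6]1=[C:2](c2c(F)c(F)c(F)c(F)c2F)[C@@H:8]2CC[C@H:9]1[C:3]2=[O:4]>>C[C:6]1=[CH:9]CC[CH:8]=[C:2]1c1c(F)c(F)c(F)c(F)c1F.[C-:3]#[O+:4]`.

The step drawn here, read from left to right, is a cheletropic loss of carbon monoxide from a cyclic ketone to a diene.

Two bonds break, C8-C3 and C9-C3. C8-C2 rises to a double bond, C6-C9 rises to a double bond, C3-O4 rises to a triple bond, and C2-C6 drops to a single bond.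

What would you expect from these structures alone? The forecaster reasoned that the conjugation of the diene and the formation of carbon monoxide would make the step strongly downhill, so the transition state should come early. The forecaster thought that the pentafluorophenyl ring could delocalize electron density building up at C2. The methyl group on C6 should offer less such help to C9. The forecaster expected C8-C3 to lengthen ahead of C9-C3. The forecaster expected one stage through a single transition state with no intermediate. It also expected a bridged ketone of this kind to lose carbon monoxide readily.

Now follow the reaction along its path. The level is B3LYP-D3(BJ)/def2-SVP in the gas phase and the energies are given in electronic energy, unless something else is named; a barrier is counted from the minimum at the reactant end of the path. Bond orders are Wiberg bond orders in the IAO basis.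

Keep your eye on C8-C3 and C9-C3 on the way up: at 23% of the stretch of the path in which the bonds change the electronic energy at B3LYP-D3(BJ)/def2-SVP in the gas phase is 25.0 kcal/mol above the minimum at the reactant end of the path, with C8-C3 at 1.84 Å (bond order 0.71), C9-C3 at 1.82 Å (0.72).

Where does the transition state lie? The transition state lies at 50% of the stretch of the path in which the bonds change.

And how high is it? The climb comes out as a 37.3 kcal/mol barrier in electronic energy above the minimum at the reactant end of the path at B3LYP-D3(BJ)/def2-SVP in the gas phase. Beside it stands a 40.3 kcal/mol barrier in electronic energy above the minimum at the reactant end of the path at ωB97M-V/def2-TZVP//B3LYP-D3(BJ)/def2-SVP in the gas phase. The blind forecast of 16.0 kcal/mol for the barrier in electronic energy above the minimum at the reactant end of the path at B3LYP-D3(BJ)/def2-SVP in the gas phase was 21.3 kcal/mol too low. As for the position of the saddle point, the blind forecast that the transition state would be early does not hold: judged by how far the bond changes have come, the transition state is central.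

Do C8-C3 and C9-C3 change together or one after the other? The forecast that C8-C3 would change before C9-C3 along the path does not hold: along the path C8-C3 and C9-C3 change together. C8-C3 reaches half of its change at 44% of the stretch of the path in which the bonds change, and C9-C3 reaches half of its change at 45% of that stretch.

And how many stages does the path have? The blind forecast that the path would run in one stage holds: along the path the bonds change in one stage.

On the other side of the saddle point, look again at C8-C3 and C9-C3: at 99% of the stretch of the path in which the bonds change the electronic energy at B3LYP-D3(BJ)/def2-SVP in the gas phase is 22.4 kcal/mol above the minimum at the reactant end of the path, with C8-C3 at 2.64 Å (bond order 0.05), C9-C3 at 2.64 Å (0.05). At 99% of that stretch the path is not yet at its end: the energy there lies 12.1 kcal/mol above the minimum at the product end of the path. The calculation gives a reaction energy of 10.3 kcal/mol in electronic energy between the minima at the two ends of the path at B3LYP-D3(BJ)/def2-SVP in the gas phase. The forecast that the step would be strongly downhill does not hold at this level: between these minima the step is uphill in electronic energy.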